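`C[C@H:1]1[CH2:9][C:6](C2CC2)=[N:4]1`

A methyl group and a hydrogen sit on C1, and a cyclopropyl group sits on C6, in the reaction `C[C@H:1]1[CH2:9][C:6](C2CC2)=[N:4]1>>C/[CH:1]=[N:4]/[C:6](C1CC1)=[CH2:9]`. The step drawn here, read from left to right, is a four-electron ring opening of a 1-azetine.

The ring of the reactant has four atoms, in the sequence C1, C9, C6, N4, and it closes through the single bond between N4 and C1. C1 is the one stereocentre of `C[C@H:1]1[CH2:9][C:6](C2CC2)=[N:4]1`, and a single configuration is drawn there: its four neighbours are the methyl group, a hydrogen, N4 and C9. C9 is a ring methylene with two hydrogens and no other substituent, and it links C1 to C6. C6 carries no hydrogen: its three neighbours are C9, N4 and one carbon of the cyclopropyl group, and its double bond runs to N4 inside the ring. N4 bears no substituent and is bonded to C6 and C1 alone. The three-membered ring of the cyclopropyl group holds none of the labelled atoms, and none of its bonds changes in the step as drawn.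

Four bonds between the labelled atoms change. C9-C1 breaks, and that opens the ring; no bond forms between atoms that were apart. C9-C6 rises to a double bond, N4-C1 rises to a double bond, and C6-N4 drops to a single bond.

What is new in `[CH2:9]=[C:6](/[N:4]=[CH:1]/C)C1CC1` is an open chain, C1, N4, C6, C9, with two double bonds joined through N4 and C6: C9 is a terminal methylene, C6 keeps the cyclopropyl group on its double bond to C9, and C1, bearing the methyl group and a hydrogen, is no longer a stereocentre, with the methyl group and C6 drawn trans across N4-C1.

In this class one molecule passes through the saddle point; level, geometries and harmonic frequencies: B3LYP-D3(BJ)/def2-SVP; an ideal gas, 298.15 K, 1 atm; barriers count from the reactant at its lowest located minimum. From electronic to Gibbs free energy a barrier adds three changes: zero-point energy, thermal enthalpy, and entropy times minus the temperature. In electronic energy 31.9 kcal/mol, in free energy 30.1 kcal/mol: this reaction's correction comes to -1.8 kcal/mol. Over 329 counted reactions of the class: a median of -1.6 kcal/mol, -2.4 kcal/mol to -1.1 kcal/mol for four in five; here it lies inside that range. Among these reactions a correction of -1.6 kcal/mol brought the electronic barrier to the one in free energy, within a margin of 0.8 kcal/mol, in at least four cases in five. Here: 31.9 kcal/mol less 1.6 kcal/mol leaves 30.3 kcal/mol, against 30.1 kcal/mol computed: 0.2 kcal/mol apart, inside the margin.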